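Let us put the two alkynes on the board: `C[C:3]#[C:7]Cc1ccccc1` and `C[C:3]#[C:7]c1ncco1`. Each carries a methyl group on C3, and C7 carries the group we vary. In the benzyl member, a methylene stands between C7 and the phenyl ring. In the oxazol-2-yl member, the five-membered ring sits directly on C7, joined through its carbon between nitrogen and oxygen. The other molecule is `C=[N+]=[N-]` in both reactions.

We write the two reactions out: `[CH2:8]=[N+:1]=[N-:9].C[C:3]#[C:7]Cc1ccccc1>>C[C:3]1=[C:7](Cc2ccccc2)[CH2:8][N:1]=[N:9]1` and `[CH2:8]=[N+:1]=[N-:9].C[C:3]#[C:7]c1ncco1>>C[C:3]1=[C:7](c2ncco2)[CH2:8][N:1]=[N:9]1`. C8-C7 forms and N9-C3 forms, and these two new bonds close a ring of five atoms. In the drawn product, C7-C3 and N1-N9 are double bonds and C8-N1 is a single bond. The one change we made therefore sits on an atom that gains a bond.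

What would we anticipate from the drawings alone? The forecaster pictured a nucleophilic dipole whose barrier would depend mainly on how low the empty orbital of the alkyne would lie. The forecaster reasoned that the methylene would insulate the phenyl ring from the triple bond. That alkyne should behave as an unactivated dialkyl alkyne. An oxazol-2-yl ring on C7 should withdraw from the triple bond and conjugate with it. That should lower the empty orbital and, the forecaster mistakenly thought, polarize the triple bond toward attack at C7 by the carbon of the dipole, though such an acceptor in fact makes the far carbon, C3, the electrophilic end. The forecaster expected the oxazol-2-yl member to have the lower barrier, and it guessed a figure for the gap.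

Here the level is ωB97M-V/def2-TZVP//B3LYP-D3(BJ)/def2-SVP in the gas phase, energies are told in electronic energy and a barrier is measured from the complex of the two partners, save where something else is named. Concerning the direction of the effect, the blind forecast that the oxazol-2-yl member would have the lower barrier holds: the barrier in electronic energy above the complex of the two partners at ωB97M-V/def2-TZVP//B3LYP-D3(BJ)/def2-SVP in the gas phase for the benzyl member, 23.1 kcal/mol, is higher than that for the oxazol-2-yl member, 17.8 kcal/mol. The barrier in electronic energy above the complex of the two partners at ωB97M-V/def2-TZVP//B3LYP-D3(BJ)/def2-SVP in the gas phase of the oxazol-2-yl member lies 5.3 kcal/mol below that of the benzyl member. The blind forecast of 4.0 kcal/mol for the gap by which the oxazol-2-yl member would lie below the other, both barriers taken in electronic energy above the complex of the two partners at ωB97M-V/def2-TZVP//B3LYP-D3(BJ)/def2-SVP in the gas phase, came out 1.3 kcal/mol too small, which counts as a hit.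

Now we set the two saddle points side by side. We start at C7, where the varied group stands, and keep the bond at C3 in view. The benzyl member has C8-C7 at 2.24 Å and N9-C3 at 2.35 Å at the transition state of the benzyl member, and the oxazol-2-yl member has C8-C7 at 2.23 Å and N9-C3 at 2.40 Å at the transition state of the oxazol-2-yl member. Bond orders are Wiberg bond orders in the IAO basis, at B3LYP-D3(BJ)/def2-SVP. The two members are about the same in the C8-C7 distance, the mean share of their change in bond order that the two forming bonds have made and the synchronicity, all at the transition state. Across at C3, where the methyl group stands, N9-C3 at the transition state of the benzyl member, 2.35 Å, is shorter than that bond at the transition state of the oxazol-2-yl member, 2.40 Å.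

How far along the path do the two saddle points stand? The transition state is early in both members.

And where does each step end? The reaction energy in electronic energy between the minima at the two ends of the path at ωB97M-V/def2-TZVP//B3LYP-D3(BJ)/def2-SVP in the gas phase for the oxazol-2-yl member, -55.7 kcal/mol, is lower than that for the benzyl member, -52.1 kcal/mol.

One further pair of barriers remains for the board. The benzyl member has a 21.1 kcal/mol barrier in electronic energy above the complex of the two partners at B3LYP-D3(BJ)/def2-SVP in the gas phase for the benzyl member. The oxazol-2-yl member has a 17.6 kcal/mol barrier in electronic energy above the complex of the two partners at B3LYP-D3(BJ)/def2-SVP in the gas phase for the oxazol-2-yl member.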